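Put yourself where the forecaster stood, with nothing but these structures in front of you: `CC[N@H+:6]([C@@H]1CCCc2onc(O)c21)[C@@:7](C)(Oc1ccccc1)[O-:2].[nH:10]1cccc[c:4]1=[O:11]>>c1(O[C@:7]([OH:2])(C)[N:6](CC)[C@@H]2CCCc3c2c(O)no3)ccccc1.c1[c:4]([OH:11])[n:10]ccc1`. The forecaster thought of a relay at once, and it reasoned that the pyridone would bridge the two charged sites of the substrate. As drawn, the step is a proton relay via 2-pyridone which converts a zwitterionic tetrahedral adduct into the neutral form.

Read the drawing with me. In the substrate, N6 bears H6 and a positive charge. N6 is bonded to C7, and O2 on that same carbon bears a negative charge. C7 also carries a methyl group and a phenoxy group. In the pyridone, N10 bears H10 and O11 is bonded to C4. Which bonds change? O2-H10 and H6-O11 form, while N6-H6 and N10-H10 break.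

How high should the barrier be? The forecaster reasoned that the step would neutralise charge, and that the main cost would be squeezing the ring of weak contacts and beginning to shift the pyridone toward its hydroxy form.

And how should the two hydrogens stand at the transition state? The forecaster reasoned that H10 would be further along than H6, because its transfer would neutralise the strongest base. It expected H6 to be pulled toward O11 as that oxygen gained negative charge. So N10-H10 should be the stretched bond at the saddle point, and N6-H6 should be lengthened by less.

Now you can turn to the calculation. The origin of energies and geometries is a neural network potential, OrbMol v2. The measure is gas-phase electronic energy, from the minimum at the start of the path; in that minimum the molecules form a single complex.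

How do the two sides compare? This step has a reaction energy of -2.7 kcal/mol, between the minima at either end, the products staying together as one complex. And how high is the climb? The calculation shows a 3.7 kcal/mol barrier. The blind guess of 2.5 kcal/mol for the barrier turned out 1.2 kcal/mol too low. A single arrangement and conformer of the partners was followed, and a lower one is not ruled out.

Let us look at the saddle point itself. The bond orders are Wiberg values, from GFN2-xTB. What of the two bonds that form? The saddle point has O2-H10 with a bond order of 0.51 at the saddle and H6-O11 with a bond order of 0.16. In terms of distance, O2-H10 at the transition state, 1.15 Å, is shorter than H6-O11, 1.54 Å. For comparison, the product has an O2-H10 distance of 0.99 Å at the end of the path and H6-O11 at 0.99 Å in the path's last minimum. And the two carbon-oxygen bonds? Here you find C7-O2 with a bond order of 1.16 at the saddle point and O11-C4 with a bond order of 1.39.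

Now come the two bonds that break. The saddle point has N6-H6 with a bond order of 0.72 and N10-H10 with a bond order of 0.35. Take the lengths of N6-H6 next: the reactant has N6-H6 of length 1.04 Å at the reactant end, and the saddle point has an N6-H6 distance of 1.09 Å in the transition state. The forecast of 1.12 Å for N6-H6 lay 0.03 Å too long.

And N10-H10? The reactant has an N10-H10 separation of 1.05 Å in the path's first minimum. N10-H10 in the transition structure, 1.35 Å, is longer than N6-H6, 1.09 Å. The blind forecast of 1.28 Å for N10-H10 at the saddle was 0.07 Å too short. The potential approximates ωB97M-V in def2-TZVPD. To agree with DFT on steps of this kind, the energy of the saddle point was lowered by three tenths of a kcal/mol. Electronic energies contain no zero-point energy, and a hydrogen moves in this step.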